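What does the barrier of this step come to in two kinds of calculation on one set of geometries, where does it stand among the steps of its class, and what is to be allowed for on a next step of that class? The reactant `O=[C:7](O)[C@@H:6](O)[C@H:8](O)[O:4]O` is a chain of three carbons: C7 is the carbon of a carboxylic acid group, C6 bears a hydroxyl group and a hydrogen, and C8 bears a hydroxyl group, a hydrogen and a hydroperoxy group, joined through O4. C6 and C8 are both stereocentres as drawn. The reaction as drawn is `O=[C:7](O)[C@@H:6](O)[C@H:8](O)[O:4]O>>O/[CH:8]=[CH:6]/O.O=[C:7](O)[O:4]O`. The bonds that change in this step: a carbon-oxygen bond forms, a carbon-carbon bond breaks, a carbon-oxygen bond breaks and a carbon-carbon single bond becomes a double bond; the members of its class, steps that start from one molecule, drawn from two public data sets and recomputed here, share this pattern. For the class it counts which bonds change and which of them share an atom, nothing else in the molecule; no member has more than 10 non-hydrogen atoms. C7-O4 forms between the carboxyl carbon and the inner oxygen of the hydroperoxy group. C6-C7 breaks, which parts the carboxyl carbon from the chain. C8-O4 breaks, which takes the hydroperoxy group off C8. C8-C6 rises to a double bond. At the saddle point the reacting atoms C6, C7, C8 and O4 form a ring of four atoms. New in `O/C=C/O` is the double bond, with one hydrogen and one hydroxyl group on each of its carbons and the two hydroxyl groups trans across it. New in `O=[C:7](O)[O:4]O` is the link from C7 to the peroxy oxygen O4. The geometries come from B3LYP-D3(BJ)/def2-SVP; the barriers, electronic energies in the gas phase, count from the minimum at the reactant end of the path. This step's barrier is 52.4 kcal/mol at B3LYP/def2-SVP and 52.2 kcal/mol at B3LYP-D3(BJ)/def2-SVP: it moves by -0.2 kcal/mol. Among the 343 steps of its class computed alike the median move is -0.1 kcal/mol; between -0.8 kcal/mol and +0.4 kcal/mol lie eight of ten: this step lies inside that span. A small median move, -0.1 kcal/mol: the allowance is what to mind; take the barrier at B3LYP/def2-SVP of a next step computed alike and add the median of its class; the barrier at B3LYP-D3(BJ)/def2-SVP should lie within 0.7 kcal/mol of that: the sum lay that near in eight of ten or more of the steps counted. Taken as it is, this step's barrier at B3LYP/def2-SVP misses the one at B3LYP-D3(BJ)/def2-SVP by 0.2 kcal/mol; the class's median added gives a sum of 52.3 kcal/mol, 0.1 kcal/mol away: within the allowance. This step belongs to the 343 steps counted.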